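`O=C(CCCN1CCN(c2ccccc2)CC1)c1ccc2c(c1)C[CH2:6][N:4]([C:5]([CH3:1])=[O:2])[CH2:3]C2`

Both sides of this step keep every bond: the same acetyl group on N4, the same saturated ring fused to benzene, the same ketone chain ending in a piperazine that carries a phenyl group. The molecule is `O=C(CCCN1CCN(c2ccccc2)CC1)c1ccc2c(c1)C[CH2:6][N:4]([C:5]([CH3:1])=[O:2])[CH2:3]C2`. The motion is a rotation about the carbon-nitrogen bond of a tertiary amide. The axis is C5-N4, with the acetyl carbon C5 at one end and the ring nitrogen N4 at the other. OrbMol v2, a neural network potential, gave the structures and energies. C1 is the acetyl methyl, O2 is the carbonyl oxygen, and C3 and C6 are the ring methylene carbons on N4.

The forecaster, seeing only the drawing, reasoned that each of C3 and C6 leads through a second methylene to the aromatic ring, and that the two rotamers differ only in which side of the ring, relative to the distant ketone chain, faces O2. That ketone lay too far off to act except through very weak long-range effects, and the forecaster therefore took start and end as almost equal in energy. For the barrier it reasoned from a simple dialkyl acetamide, where rotation breaks the conjugation between the nitrogen lone pair and the carbonyl. It judged that C1 clashes with the ring methylenes in the planar forms, which lifts the ground state a little and trims the climb, and that the isolated gas phase offers no polar stabilisation of the ground state, which trims it further. It also supposed that the flexible ring lets N4 pyramidalise without much strain. At the saddle it pictured N4 pyramidal, the lone pair lying roughly in the carbonyl plane, and C5-N4 stretched as its partial double-bond character goes.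

The calculation now answers the forecast, energies first. Gas-phase electronic energy is meant, and barriers count from the start. The molecule makes a climb of 16.1 kcal/mol to the saddle point. Only one starting conformer was followed. For the barrier the guess was 16.5 kcal/mol, 0.4 kcal/mol too high. Start and end differ by 0.3 kcal/mol and count as level. For end minus start the guess was 0.0 kcal/mol, 0.3 kcal/mol too low.

The geometry comes next, and the atoms to follow are O2, C3 and C6. At the outset C3 stands on the side of O2, and at the finish C6 does. The torsion angle O2-C5-N4-C3 goes from about 5° at the outset to 63° at the top and to about -165° at the finish. The dihedral angle O2-C5-N4-C6 is about 165° at the outset, -62° at the top and about -5° at the finish. At the top C3 and C6 straddle the carbonyl plane and lean toward O2. The angle sum at N4 reads about 330° at the top, against 357° at the outset and 357° at the finish. C5-N4 goes from 1.37 Å at the outset to 1.45 Å at the top and to 1.37 Å at the finish. The forecast of 1.45 Å for the axis at the saddle point met the computed value. The bond can also turn with the nitrogen pyramid inverted; that saddle point was not computed. C5-O2 moves from 1.22 Å through 1.20 Å at the top to 1.22 Å, and C5-C1 moves from 1.51 Å through 1.50 Å at the top to 1.51 Å. The potential copies ωB97M-V/def2-TZVPD.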